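`C[B:4](C)[C@H:7]1[CH:1]=[CH:6][C:9](F)=[CH:2]1`

I start with the ring. It has five carbons and one fluorine substituent. C7 is the ring carbon that holds the boron, B4, and B4 carries two methyl groups. C7 also holds one hydrogen. Its ring neighbours are C1 and C2. Fluorine sits on C9, which is bonded to C6 and C2. C1 and C6 share one double bond, and C9 and C2 share the other. I write the step down: `C[B:4](C)[C@H:7]1[CH:1]=[CH:6][C:9](F)=[CH:2]1>>C[B:4](C)[C@@H:1]1[CH:7]=[CH:2][C:9](F)=[CH:6]1`.

The step drawn here, read from left to right, is a [1,5]-sigmatropic shift of a boryl group around a cyclopentadiene ring. The two sides of this step are mirror images of one molecule, which a drawing without stereo marks does not show: the step is degenerate.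

I name what has to change. B4-C1 forms. B4-C7 breaks. C1-C6 drops to a single bond. C9-C2 drops to a single bond. C7-C2 rises to a double bond. C6-C9 rises to a double bond. Boron keeps its two methyl groups.

Now the expectation from the structures alone. The forecaster reasoned that the empty p orbital on boron would make this shift facile. The forecaster pictured boron bridging C1 and C7 symmetrically. It expected the step to be nearly degenerate, so the transition state should lie midway. The forecaster expected the two bonds to change together. It expected a single stage, with no intermediate along the way. The forecaster also guessed a height for the barrier.

I need the calculation now, and I fix the terms before any energy. Barriers are counted from the minimum at the reactant end of the path; unless something else is named they are given in electronic energy, in the gas phase, at B3LYP-D3(BJ)/def2-SVP. By bond order is meant the Wiberg bond order in the IAO basis, by charge the IAO charge.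

I walk the path from the reactant end. The atoms to watch are B4, C1 and C7. 2% into the stretch of the path in which the bonds change, the electronic energy at B3LYP-D3(BJ)/def2-SVP in the gas phase stands at 0.8 kcal/mol above the minimum at the reactant end of the path; B4-C1 is 2.21 Å long (bond order 0.17), B4-C7 is 1.62 Å long (0.84).

Where does the transition state lie? The transition state comes at 50% of the stretch of the path in which the bonds change. The blind forecast that the transition state would be central holds: judged by how far the bond changes have come at the transition state, 50% on average (under 40% early, over 60% late), the transition state is central; the per cent of the stretch says where it lies on the way, which is another measure.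

How long are B4-C1 and B4-C7 at that point? 50% into the stretch of the path in which the bonds change, the electronic energy at B3LYP-D3(BJ)/def2-SVP in the gas phase stands at 5.3 kcal/mol above the minimum at the reactant end of the path; B4-C1 is 1.80 Å long (bond order 0.52), B4-C7 is 1.80 Å long (0.52).

How high is the climb? The calculation gives a barrier of 5.2 kcal/mol in electronic energy above the minimum at the reactant end of the path at ωB97M-V/def2-TZVP//B3LYP-D3(BJ)/def2-SVP in the gas phase. Beside it stands a barrier of 5.3 kcal/mol in electronic energy above the minimum at the reactant end of the path at B3LYP-D3(BJ)/def2-SVP in the gas phase. The blind forecast of 12.0 kcal/mol for the barrier in electronic energy above the minimum at the reactant end of the path at B3LYP-D3(BJ)/def2-SVP in the gas phase came out 6.7 kcal/mol too high.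

Do B4-C1 and B4-C7 change together? B4-C1 reaches half of its change at 48% of the stretch of the path in which the bonds change, and B4-C7 reaches half of its change at 52% of that stretch. Concerning the sequence of the two bonds, the blind forecast that the two bonds would change together along the path is left without a verdict here.

My next concern is the shape of the path. The forecast that the path would run in one stage holds: along the path the bonds change in one stage.

I read B4-C1 and B4-C7 one more time. 98% into the stretch of the path in which the bonds change, the electronic energy at B3LYP-D3(BJ)/def2-SVP in the gas phase stands at 0.7 kcal/mol above the minimum at the reactant end of the path; B4-C1 is 1.62 Å long (bond order 0.84), B4-C7 is 2.21 Å long (0.17). For the step as a whole the calculation finds a reaction energy in electronic energy between the minima at the two ends of the path at B3LYP-D3(BJ)/def2-SVP in the gas phase that comes to 0.0 kcal/mol.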